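A: Start with what sits where: `CCO[C:9]1=[CH:4][C@@H:5](c2ccccc2)[N:3]=[N:2][CH2:7]1>>CCO[C:9](/[CH:4]=[CH:5]\c1ccccc1)=[CH2:7].[N:3]#[N:2]`. The ring holds six atoms: C9, C4, C5, N3, N2 and C7. C5 bears a phenyl group and one hydrogen, and it is bonded to N3. C7 is a methylene bonded to N2. C9 carries the ethoxy group through its oxygen, stands next to C7 and is double-bonded to C4. C4 holds one hydrogen and lies between C9 and C5. N2 and N3 are joined by a double bond, and each of them holds one carbon. So the phenyl group sits directly on a carbon bonded to nitrogen, and the ethoxy group sits one atom away from the other such carbon, on C9 next to C7.

B: And on the far side of the arrow?

A: There `N#N` stands apart from `[CH2:7]=[C:9](/[CH:4]=[CH:5]\c1ccccc1)OCC`, an open chain of four carbons running C7, C9, C4, C5. The ethoxy group is still on C9 and the phenyl group still on C5. The step drawn here, read from left to right, is a retro-Diels-Alder loss of dinitrogen from a 3,6-dihydropyridazine to a diene.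

B: Which bonds have to change?

A: Two bonds break, C5-N3 and C7-N2. C5-C4 rises to a double bond, and so does C9-C7. C4-C9 drops to a single bond. N2-N3 rises to a triple bond.

B: What would one expect from the structures alone, with no numbers in hand?

A: The forecaster reasoned that the loss of dinitrogen offered a powerful driving force. It concluded that the transition state should come early.

B: And the height of the barrier?

A: The forecaster reasoned that the ethoxy group on C9 would push electron density toward C4 and on to C5-N3. It expected that push to ease the barrier.

B: The two carbons that hold nitrogen differ, though. One bears the phenyl group and the other is a plain methylene. Which bond would go first?

A: The forecaster reasoned that the phenyl group would delocalise any radical or cationic character developing at C5. It expected C5-N3 to run ahead of C7-N2. It thought the enol ether double bond would keep C7 close behind. The forecaster concluded that the path would run as one stage through one transition state, with no intermediate between.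

B: Then to the calculation. What do we have to fix in advance?

A: Unless something else is named, an energy here is an electronic energy at B3LYP-D3(BJ)/def2-SVP in the gas phase, and a barrier is counted from the minimum at the reactant end of the path. The bond orders are of Wiberg's kind, in the IAO basis and the charges are IAO charges.

B: What is there to look at in the molecule once we are on the path?

A: The two distances in the ring, C5-N3 and C7-N2. 1% into the stretch of the path in which the bonds change, the electronic energy at B3LYP-D3(BJ)/def2-SVP in the gas phase stands at 2.8 kcal/mol above the minimum at the reactant end of the path; C5-N3 is 1.58 Å long (bond order 0.86), C7-N2 is 1.54 Å long (0.91).

B: Where does the saddle lie, and how high is it?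

A: The transition state comes at 28% of the stretch of the path in which the bonds change. The calculation gives a 9.3 kcal/mol barrier in electronic energy above the minimum at the reactant end of the path at B3LYP-D3(BJ)/def2-SVP in the gas phase. Beside it stands a 13.2 kcal/mol barrier in electronic energy above the minimum at the reactant end of the path at ωB97M-V/def2-TZVP//B3LYP-D3(BJ)/def2-SVP in the gas phase. The blind forecast of 28.0 kcal/mol for the barrier in electronic energy above the minimum at the reactant end of the path at B3LYP-D3(BJ)/def2-SVP in the gas phase was 18.7 kcal/mol too high.

B: And the place of the saddle, read from the bonds?

A: As for its position, the blind forecast that the transition state would be early holds: judged by how far the bond changes have come, the transition state is early.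

B: How many stages are there on the way?

A: The forecast that the path would run in one stage holds: the path runs in one stage.

B: Do the two carbon-nitrogen bonds change together or one after the other?

A: C5-N3 reaches half of its change at 35% of the stretch of the path in which the bonds change. C7-N2 reaches half of its change at 38% of that stretch. The blind forecast that C5-N3 would change before C7-N2 along the path stays open: the calculation does not settle it.

B: What is there to see on the far side of the saddle?

A: Take the two distances once more. 77% into the stretch of the path in which the bonds change, the electronic energy at B3LYP-D3(BJ)/def2-SVP in the gas phase stands at 14.6 kcal/mol below the minimum at the reactant end of the path; C5-N3 is 2.32 Å long (bond order 0.10), C7-N2 is 2.29 Å long (0.12). At 77% of that stretch the path is not yet at its end: the energy there lies 22.1 kcal/mol above the minimum at the product end of the path. The step carries a reaction energy of -36.7 kcal/mol in electronic energy between the minima at the two ends of the path at B3LYP-D3(BJ)/def2-SVP in the gas phase.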